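The forecaster's first thought on seeing `Oc1c(=O)n(C)c(nc1C(NCc1ccc(cc1)F)=O)C(NC([C@]([O-:6])(OC)[NH+:2]1CCCC1)=O)(C)C.[O:10]=[c:3]1[nH:5]cccc1>>C(=O)(NC(c1n(C)c(c(c(C(NCc2ccc(F)cc2)=O)n1)O)=O)(C)C)[C@@]([OH:6])([N:2]1CCCC1)OC.[c:3]1([OH:10])[n:5]cccc1` was of the separated charges, which should have nothing to stabilise them in the gas phase. As drawn, the step is a proton relay via 2-pyridone that turns a zwitterionic tetrahedral adduct into the neutral one. One carbon of the substrate bears the methoxy group, the amide carbonyl, the negatively charged O6 and the ring nitrogen N2, which carries a positive charge and H2. That nitrogen sits in a five-membered ring. The pyridone carries H5 on N5 and the carbonyl oxygen O10 on C3. Between the two sides of the drawing, O6-H5 and H2-O10 form, while N2-H2 and N5-H5 break. In the products O6 carries the former H5, and the pyridone has become a hydroxypyridine with the former H2 on O10.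

The forecaster reasoned that neutralising both charges should release a great deal of energy. It expected this gain to outweigh the cost of turning the pyridone into the hydroxypyridine, so the step should be strongly downhill. The forecaster concluded that the proton motions would be mostly downhill, and it judged the barrier from that. The forecaster pictured the basic alkoxide pulling H5 from N5 first, which would leave a transient pyridonate-like ring. It expected O10 in that ring to be much more basic and to strip H2 from the ammonium. The forecaster reasoned that the highest point would come with H2 nearer N2, and that N2-H2 would be clearly stretched. It expected O10 to stand in close contact with H2 there.

Turning to the calculation, energies are gas-phase electronic energy, counted from the minimum at the start of the path; at the reactant end the molecules form one complex. Both geometries and energies were produced by the neural network potential OrbMol v2. For the step as a whole the calculation finds a reaction energy that comes to -1.3 kcal/mol from the first minimum to the last, where the products stay together as one complex. At this level, and counted from complex to complex, the step is less downhill than the forecaster expected. Next comes a barrier that comes to 4.3 kcal/mol; the blind guess of 3.0 kcal/mol for the barrier lies 1.3 kcal/mol under the calculated value. Just one starting arrangement and conformer of the partners was followed.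

How far has each bond changed at the saddle point? GFN2-xTB yielded the bond orders, of Wiberg's kind. The saddle point has N5-H5 with a bond order of 0.38 at the saddle point and O6-H5 with a bond order of 0.49. Around H2 stand N2-H2 with a bond order of 0.72 and H2-O10 with a bond order of 0.17. The ring carbonyl of the pyridone shows O10-C3 with a bond order of 1.40.

Lengths come next, beginning with H5. The reactant has N5-H5 at 1.05 Å at the reactant end, and the saddle point has N5-H5 measuring 1.34 Å at the saddle point. On O6, the saddle point shows O6-H5 at 1.17 Å in the transition state, and the product shows an O6-H5 separation of 0.99 Å in the path's last minimum. Now H2 and its nitrogen: the reactant has N2-H2 of length 1.04 Å at the path's reactant end, and the saddle point has N2-H2 at 1.08 Å in the transition structure. The forecast of 1.17 Å for N2-H2 is 0.09 Å longer than the calculated value. N2-H2 in the transition state, 1.08 Å, is shorter than N5-H5, 1.34 Å. The remaining contact is H2-O10. The product has an H2-O10 length of 1.01 Å at the path's end, and the saddle point has H2-O10 at 1.53 Å at the saddle point. The guess of 1.40 Å for H2-O10 is 0.13 Å shorter than the calculated value. The potential mimics ωB97M-V/def2-TZVPD. A correction fitted to DFT on related steps lowered the energy of the saddle point by three tenths of a kcal/mol. Zero-point energy is not part of the electronic energies, while a hydrogen moves in this step. A hydrogen bond that is not drawn joins a hydrogen on nitrogen of the substrate to O6 at the start.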